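The forecaster saw the structures, the bond that forms, the level and the medium, and it saw no number of the calculation. The step in front of it was `CN(C)C(=O)c1cnc[c:1]([N:3]=[N+:6]=[N-:9])[n:5]1>>CN(C)C(=O)c1cnc[c:1]2[n:3][n:6][n:9][n:5]12`. As drawn, from left to right, this step is an azide-tetrazole ring closure.

What does the drawing hold? The starting molecule has a six-membered ring with two nitrogens. C1 carries the azide chain of N3, N6 and N9, and C1 is bonded to the ring nitrogen N5. The ring carbon on the other side of N5 carries the dimethylamide group. N5-N9 forms, so the end of the chain closes onto the ring nitrogen. The product has a five-membered ring fused to the six-membered one.

How high should the climb be? The forecaster reasoned that the lone pair of N5 would attack N9. The forecaster judged N5 to be a poor donor because the dimethylamide group and the second ring nitrogen would pull density away. The azide would also need a conformation that places N9 over N5, and that should add to the climb. The forecaster concluded that the barrier would be raised on both counts.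

What should the saddle point look like? The forecaster reasoned that N5-N9 would be partly made and somewhat on the long side of midway, since the stabilisation of the fused product should arrive only late. The forecaster concluded from the partly made bond that the transition state would be central.

Now to the calculation. For the energies, here the level is ωB97M-V/def2-TZVP//B3LYP-D3(BJ)/def2-SVP in the gas phase, energies are told in free energy (low modes after Grimme, 1 atm) and a barrier is measured from the minimum at the reactant end of the path, save where something else is named. Closing the ring comes with a reaction energy of 0.1 kcal/mol between the minima at the two ends of the path, in free energy (low modes after Grimme, 1 atm) at ωB97M-V/def2-TZVP//B3LYP-D3(BJ)/def2-SVP in the gas phase.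

Does a surrounding medium move the climb? At B3LYP-D3(BJ)/def2-SVP, in electronic energy, the SMD (solvation model based on density) continuum model of acetonitrile in place of the gas phase lowers the barrier, counted from the reactant at its lowest located minimum, by 2.1 kcal/mol. The same comparison runs with a second medium: at B3LYP-D3(BJ)/def2-SVP, in electronic energy, the SMD (solvation model based on density) continuum model of toluene in place of the gas phase lowers the barrier, counted from the reactant at its lowest located minimum, by 1.3 kcal/mol.

And the height itself? One set of structures, the saddle point and the minima on both sides as optimised at B3LYP-D3(BJ)/def2-SVP, gives a barrier in free energy (low modes after Grimme, 1 atm) above the minimum at the reactant end of the path in the gas phase of 22.1 kcal/mol at B3LYP-D3(BJ)/def2-SVP, 20.0 kcal/mol at B3LYP/6-31G(d), 20.7 kcal/mol at PBE0-D3(BJ)/def2-TZVP, 22.8 kcal/mol at ωB97X-D/def2-TZVP and 21.2 kcal/mol at ωB97M-V/def2-TZVP. The blind forecast of 26.0 kcal/mol for the barrier in free energy (low modes after Grimme, 1 atm) above the minimum at the reactant end of the path at ωB97M-V/def2-TZVP//B3LYP-D3(BJ)/def2-SVP in the gas phase came out 4.8 kcal/mol too high.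

How long is the new bond at the saddle point? The optimised structures have an N5-N9 distance of 1.35 Å at the product end of the path and an N5-N9 distance of 1.94 Å at the transition state. The forecast of 2.05 Å for N5-N9 came out 0.11 Å too long, which counts as a hit.

How far has the electronic change come at that point? By bond order is meant the Wiberg bond order in the IAO basis, by charge the IAO charge, at B3LYP-D3(BJ)/def2-SVP. The ring nitrogen has a charge of -0.30 e on N5 at the reactant end of the path, beside a charge of -0.16 e on N5 at the transition state. The end of the chain has a charge of -0.13 e on N9 at the reactant end of the path, beside a charge of -0.08 e on N9 at the transition state. The three bonds on the path appear as N5-N9 with a bond order of 0.49, C1-N3 with a bond order of 1.21 and N6-N9 with a bond order of 2.06. For the forming bond, the calculation adds that N5-N9 has covered 39% of the way to its product bond order. Along the whole route, the path runs in one stage. The blind forecast that the transition state would be central does not hold: the transition state is early.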